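Let us put the step on the board: `[CH:9]#[N+:5][NH-:8].Fc1ccc([CH:1]=[O:2])cc1>>Fc1ccc([C@@H:1]2[NH:8][N:5]=[CH:9][O:2]2)cc1`. Start on the left. C1 is an aldehyde carbon: it carries one hydrogen, the double bond to O2 and a phenyl ring with a fluorine para to C1. In the other molecule, C9 carries one hydrogen and a triple bond to N5. N5 carries the formal positive charge, and N8, at the other end, carries one hydrogen and the formal negative charge. Partner A is `[CH:9]#[N+:5][NH-:8]`, which bears N5, N8 and C9, and partner B is `[O:2]=[CH:1]c1ccc(F)cc1`, which bears C1 and O2. The step drawn here, read from left to right, is a 1,3-dipolar cycloaddition of a nitrile imine to a carbonyl group.

Now the bonds. On the right stands a five-membered ring of C1, N8, N5, C9 and O2, so two bonds form: C9-O2 and N8-C1. O2-C1 drops to a single bond, and C9-N5 is drawn double where it was triple. What lies between the two sides? Does the path have any stopping point, and how far have the new bonds come at the saddle point?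

The path has a single stage. The optimised saddle point has lengths of 2.04 Å for C9-O2 and 2.18 Å for N8-C1 at the transition state. For comparison, the product end of the path has a C9-O2 distance of 1.36 Å at the product end of the path and an N8-C1 distance of 1.49 Å.

Distances alone give us no scale for progress, so we turn to electron counts between atoms. Here, by bond order is meant the Wiberg bond order in the IAO basis, by charge the IAO charge, at B3LYP-D3(BJ)/def2-SVP. The bond order of C9-O2 at the transition state, 0.29, and that of N8-C1, 0.31, are about the same. C9-O2 stands at 27% of its change in bond order at the transition state, and N8-C1 stands at 32% of its change in bond order. Put side by side, at the transition state, N8-C1 and C9-O2 are about equally far along. Where does this place the saddle point between the two ends? On average the two forming bonds stand at 30% of their change in bond order at the transition state, and the saddle point is early. What of the two bonds drawn with a change of order? At this point we read a bond order of 2.17 for C9-N5 at the transition state and a bond order of 1.55 for O2-C1.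

Which partner gives up electrons as the two meet? Partner A has given up 0.13 e of charge at the transition state, and partner B has taken up 0.13 e of charge at the transition state.

Now the energies. Unless something else is named, an energy here is an electronic energy at ωB97M-V/def2-TZVP on geometries from B3LYP-D3(BJ)/def2-SVP in the gas phase, and a barrier is counted from the separated molecules. What does it cost to bend each partner into shape? The electronic distortion energy of partner A at B3LYP-D3(BJ)/def2-SVP in the gas phase, 17.9 kcal/mol, is larger than that of partner B, 4.4 kcal/mol. Next we bring in what the two partners regain from each other: the 17.9 kcal/mol of electronic energy to distort partner A, the 4.4 kcal/mol of electronic energy to distort partner B and the electronic interaction energy of -17.0 kcal/mol between them add up to the barrier of 5.3 kcal/mol in electronic energy above the separated molecules at B3LYP-D3(BJ)/def2-SVP in the gas phase.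

How high is the step, then? The calculation gives a 7.1 kcal/mol barrier in electronic energy above the separated molecules at ωB97M-V/def2-TZVP//B3LYP-D3(BJ)/def2-SVP in the gas phase. And where does the step end? Its end point lies at a reaction energy of -53.0 kcal/mol in electronic energy between the separate, relaxed molecules of the two sides at ωB97M-V/def2-TZVP//B3LYP-D3(BJ)/def2-SVP in the gas phase.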